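The forecaster saw the structures, the bonds that change, the level and the medium. It saw no number of the calculation. I start from the same place, with the reaction as drawn: `[H]/N=[CH:5]/C.N/[N:3]=[CH:6]/[OH:7]>>[H]/N=[C:5](/C)[N:3](N)[CH:6]=[O:7].[H][H]`. Partner A is `[H]/N=[CH:5]/C`, which bears C5 and H5, and partner B is `N/[N:3]=[CH:6]/[OH:7]`, which bears O7, N3, C6 and H7.

I read the drawing atom by atom. C5 carries a methyl group, H5 and a double bond to a nitrogen that bears one hydrogen. N3 carries an amino group and a double bond to C6. C6 carries O7, and O7 carries H7. Two bonds form and two break. C5-N3 forms. H5-H7 forms. C5-H5 breaks. O7-H7 breaks. C6-N3 drops to a single bond. C6-O7 rises to a double bond. The reacting atoms form a ring of six atoms: C5, H5, H7, O7, C6 and N3. The products are `[H]/N=C(/C)N(N)C=O` and `[H][H]`. That is my map of the step.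

Now I follow the forecaster. The forecaster reasoned that the step would be costly. It reasoned that C5-H5 and O7-H7 were both strong. It argued that H5-H7 could develop well only once both old bonds were far along. The forecaster concluded that little would be gained early to pay for the stretching. It expected the hydrogen transfer in the ring to govern the barrier.

The forecaster thought the amino group would make N3 somewhat nucleophilic. It judged C5 to be a reasonable electrophile. That pairing should help C5-N3 begin to form before the hydrogen shuttle was complete. It expected C5-N3 to be partly made at the transition state. It reasoned that both hydrogens had to be largely detached for the step to proceed. It expected H5-H7 to be close to the distance in the free molecule at that point. It judged bond making and bond breaking to be roughly balanced. It concluded that the transition state should be central.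

Now the calculation takes over. I begin with the height of the climb. The level is ωB97M-V/def2-TZVP//B3LYP-D3(BJ)/def2-SVP in the gas phase and the energies are given in electronic energy, unless something else is named; a barrier is counted from the complex of the two partners. The calculation gives a barrier in electronic energy above the complex of the two partners at ωB97M-V/def2-TZVP//B3LYP-D3(BJ)/def2-SVP in the gas phase that comes to 57.0 kcal/mol. The blind forecast of 63.0 kcal/mol for the barrier in electronic energy above the complex of the two partners at ωB97M-V/def2-TZVP//B3LYP-D3(BJ)/def2-SVP in the gas phase came out 6.0 kcal/mol too high. I note the balance of the whole step as well: the path has a reaction energy in electronic energy between the minima at the two ends of the path at ωB97M-V/def2-TZVP//B3LYP-D3(BJ)/def2-SVP in the gas phase that comes to 1.2 kcal/mol.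

Next, the geometry. I take the bond that joins the two partners. The optimised structure has C5-N3 at 1.56 Å at the transition state. The forecast of 1.95 Å for C5-N3 came out 0.39 Å too long. The path closes with C5-N3 at 1.43 Å at the product end of the path.

I turn to the two hydrogens. The same structure has H5-H7 at 1.07 Å at the transition state. The forecast of 1.00 Å for H5-H7 came out 0.07 Å too short, which counts as a hit. The path closes with H5-H7 at 0.76 Å at the product end of the path. Though the forecast figure is a hit, H5-H7 is longer at the transition state than the guess of a distance close to that in the free molecule would suggest.

The two breaking bonds remain. On carbon, the path opens with C5-H5 at 1.11 Å at the reactant end of the path, then comes C5-H5 at 1.45 Å at the transition state. On oxygen, the path opens with O7-H7 at 0.97 Å at the reactant end of the path, then comes O7-H7 at 1.17 Å at the transition state.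

What moves at the top of the climb? The transition state has a single imaginary frequency of 1419i cm-1. H5-H7 makes up 49% of the stretching of the four forming and breaking bonds in the imaginary mode. O7-H7 makes up 30% of the stretching of the four forming and breaking bonds in the imaginary mode. C5-H5 makes up 21% of the stretching of the four forming and breaking bonds in the imaginary mode. C5-N3 makes up 0% of the stretching of the four forming and breaking bonds in the imaginary mode.

Bond orders give me a second view. The charges are IAO charges and the bond orders are of Wiberg's kind, in the IAO basis, at B3LYP-D3(BJ)/def2-SVP. The bond order of C5-N3 at the transition state, 0.78, is larger than that of H5-H7, 0.32. The bond order of C5-H5 at the transition state, 0.46, and that of O7-H7, 0.47, are about the same. Around C6 I find a C6-N3 bond order of 1.48 at the transition state and a C6-O7 bond order of 1.40.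

Now the two partners as a pair. The gap from the HOMO of partner B to the LUMO of partner A at B3LYP-D3(BJ)/def2-SVP, 5.7 eV, is smaller than the gap from the HOMO of partner A to the LUMO of partner B at B3LYP-D3(BJ)/def2-SVP, 7.8 eV. Partner B has given up 0.29 e of charge at the transition state, and partner A has taken up 0.29 e of charge at the transition state.

One question is left. How far has each bond come? C5-N3 stands at 76% of its change in bond order at the transition state. H5-H7 stands at 33% of its change in bond order. C5-H5 stands at 51% of its change in bond order. O7-H7 stands at 44% of its change in bond order. On average the four forming and breaking bonds stand at 51% of their change in bond order. The blind forecast that the transition state would be central holds: the transition state is central.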